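In the reaction `CC(=O)[C@H:6]([CH:2]=[CH2:5])[O:8][C:1](N(C)C)=[CH2:4]>>CC(=O)/[CH:6]=[CH:2]\[CH2:5][CH2:4][C:1](N(C)C)=[O:8]`, an acetyl group sits on C6 and a dimethylamino group on C1. The step drawn here, read from left to right, is a Claisen-type [3,3]-sigmatropic rearrangement of an allyl vinyl or allyl aryl ether, sulfide or amine. The reactant is an open-chain molecule in which C6, its stereocentre, also bears one hydrogen, and O8 joins C6 to C1. Its two carbon-carbon double bonds, C2-C5 and C4-C1, each end in a methylene carbon, C5 and C4. The new bond C4-C5 forms between these two methylene carbons, and O8-C6 breaks. C1-O8 rises to a double bond, the carbonyl of the dimethylamide group in the product, and C4-C1 drops to a single bond. C6-C2 rises to a double bond, and C2-C5 drops to a single bond. At the saddle point the reacting atoms form a ring of six atoms in a chair. The product is an open-chain keto amide with no stereocentre: C5 and C4 are now two methylene carbons linking C2 to C1, and the acetyl group and C5 stand on the same side of the double bond C6-C2 as drawn. The level is B3LYP-D3(BJ)/def2-SVP throughout, and the kind of energy is electronic; every structure stays as optimised in the gas phase; a solvent model changes the energy alone; each barrier stands above the reactant at its lowest located minimum. From the gas phase to a conductor-like polarizable continuum model of acetonitrile this step's barrier goes from 19.2 kcal/mol to 18.8 kcal/mol, and the shift is -0.4 kcal/mol. Looking at all 2,229 counted steps of this class, this change of medium moves the barrier by -1.2 kcal/mol in the median; -2.1 kcal/mol to -0.2 kcal/mol covers eight of ten steps; this step belongs to those counted and lies within that span. When a further step of the class is taken up, its barrier in the gas phase less 1.2 kcal/mol stands for the one in the conductor-like model of acetonitrile, the margin being 1.0 kcal/mol, the span's greatest distance from the median; the margin is as wide as the shift scatters in the class and says nothing of a model's accuracy; with 1.0 kcal/mol of margin on 1.2 kcal/mol, eight cases of ten share the sign of the shift, while its size runs from -2.1 kcal/mol to -0.2 kcal/mol. This step's barrier by the rule is 19.2 kcal/mol less 1.2 kcal/mol, which is 18.0 kcal/mol; the barrier computed in the conductor-like model of acetonitrile is 18.8 kcal/mol, so that 0.8 kcal/mol lies between the two, inside the margin; with nothing taken off the gap would be 0.4 kcal/mol: on this step the rule does worse than leaving the barrier as it is. This step's gas-phase barrier is better taken from ωB97M-V/def2-TZVP, which on the same geometries gives 27.1 kcal/mol.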